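The bonds that have to be made and broken, named by their atom labels, can be read off the drawn step: `Clc1ccc(-c2ccccc2[C:9]2=[CH:6][C:8](=[O:3])[C:5](=[O:1])[O:10]2)cc1>>Clc1ccc(-c2ccccc2[C:9]([CH:6]=[C:8]=[O:3])=[O:10])cc1.[C-:5]#[O+:1]`. The step drawn here, read from left to right, is a loss of carbon monoxide from a furan-2,3-dione to an alpha-oxoketene.

On the left stands one molecule, `[O:3]=[C:8]1[CH:6]=[C:9](c2ccccc2-c2ccc(Cl)cc2)[O:10][C:5]1=[O:1]`, and on the right stand two, `[O:3]=[C:8]=[CH:6][C:9](=[O:10])c1ccccc1-c1ccc(Cl)cc1` and `[C-:5]#[O+:1]`, the second being carbon monoxide. Anyone who has made rings like this one will start by walking around it. The ring of the reactant has five atoms: one oxygen and four carbons. Going round from the oxygen, the atoms are O10, C5, C8, C6 and C9, and C9 closes back onto O10. C5 and C8 stand side by side, and each carries a carbonyl oxygen outside the ring: O1 on C5, O3 on C8. C6 and C9 share the one carbon-carbon double bond of the ring.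

Two bonds break: O10-C5 and C5-C8. Both belong to C5, so that carbon comes out of the ring with O1 still on it, and this pair of atoms is the carbon monoxide. No new bond forms between atoms that were apart; the remaining changes fall on bonds already there. O10-C9 rises to a double bond, and O10 ends up as the oxygen of a ketone at C9. C6-C9 drops to a single bond. C8-C6 rises to a double bond. C5-O1 goes from the double bond of a carbonyl group to the triple bond of carbon monoxide. O3 stays on C8, and the ring has become an open chain of C9, C6 and C8, with C8 as the ketene carbon, bound to C6 and O3.

Now the groups at these atoms. C5 and C8 bear their oxygens and nothing else outside the ring. C6 bears one hydrogen. C9 bears a benzene ring, and the position next to the carbon joined to C9 carries a para-chlorophenyl group. This biaryl unit stands unchanged on both sides of the arrow, attached through C9 to the ketone in `O=C=CC(=O)c1ccccc1-c1ccc(Cl)cc1`.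

Energies are electronic, at B3LYP-D3(BJ)/def2-SVP in the gas phase, counted from the minimum at the reactant end of the path; how far a bond has come means the share made of its change in Wiberg bond order between the path's two ends. The step has a barrier of 28.3 kcal/mol and a reaction energy of +18.1 kcal/mol. The saddle point in numbers: O10-C5 2.06 Å (bond order 0.26) and C5-C8 2.06 Å (bond order 0.37). The 158 steps of its class, computed alike, have a median of 69% for how far the two breaking bonds have come at the saddle point, and eight of ten lie between 65% and 74%; here it is 66% on the mean: this step lies at the lower edge of that span, within a point of its end. Of these steps the half with a reaction energy of +18.8 kcal/mol or under has its saddle points at a median of 67%, the other half at 72%: in this class the bonds have come less far at the saddle points of the less uphill steps; this step is of the less uphill half. Three classes computed alike, in the order of their median reaction energies, each with that median and with the median of how far the bonds have come at its saddle points: a 1,3-dipolar cycloaddition of a nitrile sulfide to an alkene, 410 steps: -33.6 kcal/mol, 27%; a transfer of two hydrogens from formic acid to an imine, drawn as one step, 37 steps: -17.3 kcal/mol, 50%; this step's class, 158 steps: +18.8 kcal/mol, 69%. Over the steps of this step's class the bond in O10-C5's place is the further along at the saddle point in 78 of every 100, the one in C5-C8's place in 0; in 22 the two are level or no call can be made; in this step O10-C5 is the further along. Within 5 points of the median of this step's class: there lie eight of ten or more of its steps, and so much a next step of the class has to allow for; less far the less uphill that next step is. B3LYP-D3(BJ)/def2-SVP puts this step's reaction energy too high: on the same geometries ωB97M-V/def2-TZVP gives +11.1 kcal/mol. At ωB97M-V/def2-TZVP the median reaction energy for this step's class would be about +12 kcal/mol in place of +18.8 kcal/mol. At ωB97M-V/def2-TZVP the median reaction energy for the 1,3-dipolar cycloaddition of a nitrile sulfide to an alkene would be about -44 kcal/mol in place of -33.6 kcal/mol.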